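The forecaster saw only the drawn structures, the list of bonds that change, and the level and medium of the calculation; it saw no length, no bond order and no energy. The reactant `C1C[CH2:4][O:5][CH2:1][CH:2]=[CH:6]1` is a ring of seven atoms that holds one ether oxygen, O5, and one carbon-carbon double bond, drawn between C2 and C6. O5 is bonded to the methylene carbon C1 on one side and to C4, which bears H4, on the other. C1 is bonded in turn to C2. The product `C(C[CH:4]=[O:5])[CH2:6][CH:2]=[CH2:1]` is an open chain with an aldehyde group at one terminus and a vinyl group at the other. Setting the two drawings side by side gives the bookkeeping. C6-H4 forms. C4-H4 breaks, and O5-C1 breaks. C4-O5 rises to a double bond, C1-C2 rises to a double bond, and C2-C6 drops to a single bond. The reacting atoms H4, C4, O5, C1, C2 and C6 form a ring of six atoms at the transition state.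

From the plain alkyl surroundings the forecaster reasoned that nothing would polarise the hydrogen transfer strongly. It reasoned that a simple ether oxygen would give up its carbon reluctantly, so the barrier should be high. The forecaster thought that the seven-membered ring would place H4 and the alkene terminus suitably for the transfer, and it expected some relief of the barrier from that. For the geometry, the forecaster pictured H4 roughly equidistant between C4 and C6, with C4-H4 expected to be stretched accordingly. The carbon-oxygen bond was expected to be extended beyond a single bond while remaining short of separation. The forecaster assumed a mildly exothermic reaction, so the transition state should be central.

The data set of Grambow, Pattanaik and Green reports no path followed down from this saddle point; it checked that the motion of the imaginary mode fits the bonds that change. The saddle point and the energies at B97-D3/def2-mSVP are the set's: electronic energies in the gas phase, each side as the set optimised it. Ours, at B3LYP-D3(BJ)/def2-SVP on the set's geometries, are the bond orders (Wiberg, IAO basis), the IAO charges and any energy named at that level.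

The geometry comes first. The carbon-hydrogen bond that breaks appears as C4-H4 at 1.10 Å in the reactant, and the optimised saddle point has C4-H4 at 1.33 Å at the transition state. For this bond, the forecast of 1.32 Å for C4-H4 was 0.01 Å too short, which counts as a hit. On the receiving side of the hydrogen, C6-H4 at the transition state, 1.45 Å, is longer than C4-H4, 1.33 Å; the same contact stands as C6-H4 at 1.10 Å in the product. The ether bond is the other one that breaks: the structures show O5-C1 at 1.42 Å in the reactant and O5-C1 at 2.03 Å at the transition state. The forecast of 1.95 Å for O5-C1 was 0.08 Å too short, which counts as a hit.

The bond orders describe the same picture in another measure. Around the hydrogen the saddle point carries a bond order of 0.50 for C4-H4 and a bond order of 0.39 for C6-H4, and at the transition state, C4-H4 and C6-H4 are about equally far along. The three bonds that only change their order stand between single and double: the analysis assigns a bond order of 1.39 for C4-O5 at the transition state, a bond order of 1.49 for C1-C2 and a bond order of 1.37 for C2-C6. Expressed as shares, C6-H4 has made 42% of its change in bond order, and C4-H4 has made 47% of its change in bond order. For the ether bond, O5-C1 has made 59% of its change in bond order. Over these bonds, the three forming and breaking bonds have made 49% of their change in bond order on average, and the calculation attaches a synchronicity of 0.90 at the transition state. As to the position of the saddle point, the blind forecast that the transition state would be central holds: the saddle point is central.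

The charge on the migrating atom can be read in two pictures: the analysis has H4 with a charge of 0.13 e in the reactant and H4 with a charge of 0.11 e at the transition state.

The energies remain. Between the two sides the data set has a -2.6 kcal/mol reaction energy. The back reaction meets a reverse barrier above the product that comes to 47.6 kcal/mol. In the forward direction the ring opening has a 44.9 kcal/mol barrier above the reactant. Against that number, the blind forecast of 41.0 kcal/mol for the barrier was 3.9 kcal/mol too low.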